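The forecaster pictured a diene and an alkene meeting in `O=C(C(F)(F)F)[C:3](/[CH:9]=[CH:1]/CCC[CH:5]=[CH2:7])=[CH2:4]>>O=C(C(F)(F)F)[C:3]1=[CH:9][C@@H:1]2CCC[C@@H:5]2[CH2:7][CH2:4]1`. As drawn, from left to right, this step is an intramolecular Diels-Alder reaction.

What can be read from the drawing alone? The diene runs from C4 through C3 and C9 to C1. The alkene is the pair C5 and C7, at the far end of a three-carbon tether on C1. The trifluoroacetyl group stands on C3. Two bonds form. C1-C5 closes a five-membered ring through the tether, and C4-C7 closes a six-membered ring. In the product C9-C3 rises to a double bond, and C1-C9, C3-C4 and C5-C7 each drop to a single bond.

What would someone holding only these structures have to work out? The next question is which of the two new bonds should be the shorter at the saddle point. The forecaster reasoned that the trifluoroacetyl group would make the diene electron-poor and C4 its most electrophilic carbon. It reasoned that C7 would be the more nucleophilic end of the alkene. The forecaster expected the polar contribution to concentrate on the C4-C7 pairing, and it concluded that C1-C5 would remain long.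

And the height of the barrier? The forecaster thought the tether should help by holding the partners together. It also reasoned that the electron-poor diene and the electron-rich alkene would give a favourable orbital match. Where would the saddle point lie between the two ends? The forecaster pictured the short bond as appreciably formed and the long one as only beginning, and it judged the position central.

Each of these claims can be tested, and the test needs a stated footing. What follows is electronic energy at ωB97M-V/def2-TZVP on geometries from B3LYP-D3(BJ)/def2-SVP in the gas phase, with each barrier counted from the minimum at the reactant end of the path, wherever nothing else is named.

What does the whole step release? Between its two ends the calculation finds a reaction energy of -42.4 kcal/mol at ωB97M-V/def2-TZVP//B3LYP-D3(BJ)/def2-SVP in the gas phase, in electronic energy, between the minima at the two ends of the path.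

How high is the climb on the way there? The cost of reaching the saddle point comes out as a barrier of 20.0 kcal/mol at ωB97M-V/def2-TZVP//B3LYP-D3(BJ)/def2-SVP in the gas phase, in electronic energy, above the minimum at the reactant end of the path. The blind forecast of 22.0 kcal/mol for the barrier in electronic energy above the minimum at the reactant end of the path at ωB97M-V/def2-TZVP//B3LYP-D3(BJ)/def2-SVP in the gas phase lies 2.0 kcal/mol over the calculated value and counts as a hit.

What do the new bonds look like at that point? The optimised structure has a C1-C5 distance of 2.47 Å at the transition state. The forecast of 2.50 Å for C1-C5 is 0.03 Å longer than the calculated value and counts as a hit. For scale, the finished ring has a C1-C5 distance of 1.55 Å at the product end of the path.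

The other new bond needs the same check. At the saddle point the structure shows a C4-C7 distance of 2.11 Å at the transition state. The forecast of 2.18 Å for C4-C7 is 0.07 Å longer than the calculated value and counts as a hit. In the finished ring the calculation has a C4-C7 distance of 1.53 Å at the product end of the path.

A distance is only a distance, though. How much bond is actually there? That question needs a definition. By bond order is meant the Wiberg bond order in the IAO basis, by charge the IAO charge, at B3LYP-D3(BJ)/def2-SVP.

The two new contacts carry a bond order of 0.23 for C1-C5 at the transition state and a bond order of 0.43 for C4-C7. Among the bonds already drawn, the saddle point has a bond order of 1.26 for C9-C3 and a bond order of 1.60 for C1-C9. The same framework holds a bond order of 1.39 for C3-C4 and a bond order of 1.53 for C5-C7.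

How do these values stand against the whole change from one end to the other? C1-C5 has made 23% of its change in bond order. C4-C7 has made 43% of its change in bond order. At the transition state, C4-C7 is further along than C1-C5, and the saddle point has a synchronicity of 0.71 at the transition state.

Is there any intermediate to reckon with along the way? The path has a single stage.

One question remains, and it needs the mean of the two new bonds. On average the two forming bonds stand at 33% of their change in bond order at the transition state. As for where the saddle point lies on the path, the blind forecast that the transition state would be central does not hold: the saddle point is early.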